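The step `COc1ccc(/[N:9]=[C:4](\C)[O:7][C:3](C)=O)cc1>>COc1ccc([N:9]([C:4](C)=[O:7])[C:3](C)=O)cc1` carries, as drawn, a methyl group on C4, an aryl ring with a para methoxy group on N9, and an acetyl group on O7. The step drawn here, read from left to right, is a Mumm rearrangement.

The reactant holds no ring beyond the aryl ring, and both structures are neutral, with no formal charge on any atom. C4 has three neighbours: its methyl group, N9 through a double bond, and O7 through a single bond. N9 has two neighbours, C4 and the ring carbon of the aryl group. O7 also has two, and it links C4 to C3. C3 is a carbonyl carbon, bearing a methyl group and a doubly bonded oxygen that carries no label. N9 and O7 are both attached to C4, which places N9 two bonds from O7 and three bonds from C3.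

Reactant and product are isomers: no atom enters or leaves. N9-C3 forms and O7-C3 breaks. C4-O7 rises to a double bond, and C4-N9 drops to a single bond. The methyl groups on C3 and C4, the carbonyl oxygen of C3 and the methoxy-bearing aryl ring keep their bonds as drawn.

The product has a nitrogen, N9, with three carbon neighbours: the aryl ring, C3 and C4. O7 is now the carbonyl oxygen on C4. As drawn, the two acetyl groups on N9 have the same constitution, and the labels alone tell C3 from C4.

Counted from the reactant at its lowest located minimum: electronic energies, gas phase, geometries from B3LYP-D3(BJ)/def2-SVP throughout. -2.5 kcal/mol: by so much this step's barrier moves from M06-2X/def2-TZVP, 22.2 kcal/mol, to ωB97M-V/def2-TZVP, 19.7 kcal/mol. Of its class 52 steps are computed alike: for them that move has a median of -2.5 kcal/mol, and eight of ten lie between -2.9 kcal/mol and -2.1 kcal/mol: this step lies inside that span. The barrier at M06-2X/def2-TZVP with the class's median added came within 0.4 kcal/mol of the barrier at ωB97M-V/def2-TZVP in eight of ten or more of these steps: allow for as much on a next step of the class. For this step too the sum came within the allowance: 19.7 kcal/mol, 0.0 kcal/mol from its barrier at ωB97M-V/def2-TZVP; without the median added the miss is 2.5 kcal/mol; this step is one of the 52 steps counted.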